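What is on each side of this step, and which bonds differ between them?

Start with the drawing, two reactants on the left and a single product on the right: `C1C[C:2](=[O+:7][O-:9])C1.Clc1ccccc1C[SH:4]>>Clc1ccccc1C[S:4][C:2]1([O:7][OH:9])CCC1`.

The step drawn here, read from left to right, is an addition of the S-H bond of a single thiol molecule across a carbonyl oxide, computed in the gas phase.

Look at what sits on the reacting atoms. The carbonyl oxide is built on a four-membered ring of carbon atoms. One of those ring atoms, C2, is the carbonyl carbon, and it carries a double bond to O7. O7 bears a formal positive charge, and the oxygen attached to it, O9, bears a formal negative charge and has no hydrogen. The two formal charges cancel, leaving the molecule neutral overall.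

In the thiol, S4 holds H4 and a methylene group. That methylene group is attached to a benzene ring, and a chlorine atom stands on the ring carbon next to the point of attachment.

The right-hand side holds one neutral molecule, a hydroperoxide. Two bonds are new there. C2-S4 forms and joins the two reactants into one molecule, and O9-H4 forms at the end of the oxygen chain. One bond is gone: S4-H4 breaks. C2-O7 drops to a single bond, and the drawing shows neither formal charge on the product side. C2 bears sulfur and oxygen on the same carbon, and S4 has lost its hydrogen to O9, an atom two bonds away from C2.

The class is one in which two molecules become one; each reaction energy is the difference between the separate, relaxed molecules of the two sides: what the product side has, less what the reactant side has; geometries, harmonic frequencies and energies are all computed at B3LYP-D3(BJ)/def2-SVP in the gas phase; 298.15 K, every species an ideal gas at 1 atm; the entropy term means minus the temperature times the entropy of the product side less that of the reactant side, so lost entropy shows as a plus.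

This step has an electronic reaction energy of -50.4 kcal/mol; in free energy it stands at -32.7 kcal/mol: a correction of +17.7 kcal/mol.

Two molecules end as one, so free motion has turned into vibration: the entropy term alone comes to +13.8 kcal/mol; zero-point energy and thermal enthalpy make up the other +3.9 kcal/mol of the correction.

Over all 30,148 computed steps in which two molecules become one, whatever their class, none larger than 28 non-hydrogen atoms, the correction has a median of +18.1 kcal/mol, and four in five lie between +16.0 kcal/mol and +19.8 kcal/mol; for a similar step of a class not counted here the rule by the count of molecules says: add 18.1 kcal/mol to its electronic reaction energy; margin 2.1 kcal/mol. That count is mostly of cycloadditions, though, and a whole class of any kind can lie outside its margin, often at about 15 kcal/mol.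

Counting this class alone, 92 steps give a median correction of +17.8 kcal/mol, four in five between +17.0 kcal/mol and +19.1 kcal/mol; this step lies inside that range.

Knowing the class sharpens the estimate: add 17.8 kcal/mol to the electronic reaction energy of a further step to reach the one in free energy, margin 1.3 kcal/mol, and at least four in five of the counted corrections lie that near the median; what the margin covers is the correction's spread, not the error of a reaction energy.

The rule by the count of molecules, worked on this step, gives -32.3 kcal/mol where the calculation has -32.7 kcal/mol: 0.4 kcal/mol apart, inside that rule's margin of 2.1 kcal/mol.

With the class's median instead, -50.4 kcal/mol plus 17.8 kcal/mol makes -32.6 kcal/mol, 0.1 kcal/mol away from the computed -32.7 kcal/mol, inside the class's margin of 1.3 kcal/mol; the nearer estimate is the class's.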